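The ring of reacting atoms at the saddle point of `CO[C:8]1=[CH:7]C[CH:3]=[CH:5]1.c1coc(C[CH:4]=[O:6])n1>>CO[C:8]1=[CH:5][C@H:3]2C[C@@H:7]1[C@H:4](Cc1ncco1)[O:6]2` has six members, C7, C8, C5, C3, O6 and C4, and the transition state is exo.

The step drawn here, read from left to right, is a hetero-Diels-Alder reaction of a diene with a heterodienophile.

In `CO[C:8]1=[CH:7]C[CH:3]=[CH:5]1` a five-membered carbon ring holds two double bonds, C7-C8 and C5-C3, linked through C8-C5. The methoxy group stands on C8, and a methylene carbon joins C7 to C3. In `[O:6]=[CH:4]Cc1ncco1` the carbonyl group is C4-O6: C4 carries a hydrogen and a methylene carbon, and that carbon bears a five-membered ring with oxygen and nitrogen in it. Reading across to `CO[C:8]1=[CH:5][C@H:3]2C[C@@H:7]1[C@H:4](Cc1ncco1)[O:6]2`, C7-C4 and C3-O6 are the new bonds. C8-C5 rises to a double bond. C7-C8 drops to a single bond, C5-C3 drops to a single bond and C4-O6 drops to a single bond. C3 and C7 end up as bridgeheads, spanned by the methylene carbon, by the pair C8 and C5, and by the pair C4 and O6.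

The saddle point and the minima on both sides were optimised at B3LYP-D3(BJ)/def2-SVP in gas phase; every other level here is a single point on those structures. How high is the saddle point above the separated molecules, and what does each other level do to that height? What separates the two sides of the step? Unless the sentence names something else, read every energy as electronic energy at B3LYP-D3(BJ)/def2-SVP in the gas phase and every barrier as measured from the separated molecules.

Taking the levels by name, going from B3LYP-D3(BJ)/def2-SVP to B3LYP/6-31G(d)//B3LYP-D3(BJ)/def2-SVP, in electronic energy in the gas phase, raises the barrier, counted from the separated molecules, by 7.5 kcal/mol. For the dispersion term on its own, at B3LYP-D3(BJ)/def2-SVP, in electronic energy, the D3(BJ) dispersion term lowers the barrier, counted from the separated molecules, by 8.8 kcal/mol. Turning to another name, going from B3LYP-D3(BJ)/def2-SVP to PBE0-D3(BJ)/def2-TZVP//B3LYP-D3(BJ)/def2-SVP, in electronic energy in the gas phase, moves the barrier, counted from the separated molecules, by 0.3 kcal/mol: the two values count as about the same. For the last level, going from B3LYP-D3(BJ)/def2-SVP to ωB97X-D/def2-SVP//B3LYP-D3(BJ)/def2-SVP, in electronic energy in the gas phase, raises the barrier, counted from the separated molecules, by 2.0 kcal/mol.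

Now the heights themselves, in the same order of levels. Keeping the structures of the saddle point and of the minima on both sides as B3LYP-D3(BJ)/def2-SVP gave them, the barrier in electronic energy above the separated molecules in the gas phase is 9.7 kcal/mol at B3LYP-D3(BJ)/def2-SVP, 17.2 kcal/mol at B3LYP/6-31G(d), 18.5 kcal/mol at B3LYP/def2-SVP, 10.0 kcal/mol at PBE0-D3(BJ)/def2-TZVP and 11.7 kcal/mol at ωB97X-D/def2-SVP.

The two sides of the step remain. The geometry's own level places the product at a reaction energy that comes to -13.3 kcal/mol between the separate, relaxed molecules of the two sides, in electronic energy at B3LYP-D3(BJ)/def2-SVP in the gas phase. Next in the order of levels come a reaction energy that comes to -7.3 kcal/mol between the separate, relaxed molecules of the two sides, in electronic energy at B3LYP/6-31G(d)//B3LYP-D3(BJ)/def2-SVP in the gas phase and a reaction energy that comes to -6.1 kcal/mol between the separate, relaxed molecules of the two sides, in electronic energy at B3LYP/def2-SVP//B3LYP-D3(BJ)/def2-SVP in the gas phase. The remaining two levels give a reaction energy that comes to -17.3 kcal/mol between the separate, relaxed molecules of the two sides, in electronic energy at PBE0-D3(BJ)/def2-TZVP//B3LYP-D3(BJ)/def2-SVP in the gas phase and a reaction energy that comes to -18.2 kcal/mol between the separate, relaxed molecules of the two sides, in electronic energy at ωB97X-D/def2-SVP//B3LYP-D3(BJ)/def2-SVP in the gas phase.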